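In `C/[N+:3]([CH2-:1])=[CH:7]\C#N.CC(C)(C)[CH:8]=[CH2:2]>>CC(C)(C)[C@@H:8]1[CH2:1][N:3](C)[C@H:7](C#N)[CH2:2]1`, two bonds have to be made, C7-C2 and C1-C8, and no bond has to be broken. As drawn, from left to right, this step is a 1,3-dipolar cycloaddition of an azomethine ylide to an alkene. The reacting part of the ylide is the three-atom unit C1, N3 and C7. C1 is a methylene end with a formal negative charge. N3 carries the formal positive charge and a methyl group, and a double bond joins it to C7. C7 bears one hydrogen and a cyano group. The alkene has one substituent: C2 is a methylene end, and C8 bears one hydrogen and a tert-butyl group. In the step, C2-C8 and N3-C7 each drop to a single bond. The product holds a new five-membered ring of C1, N3, C7, C2 and C8, and both formal charges are gone. N3 is an uncharged ring nitrogen, C7 carries the cyano group and C8 the tert-butyl group, and each of these two carbons is a stereocentre as drawn. The two barriers are taken from the separated molecules; one level serves throughout, B3LYP-D3(BJ)/def2-SVP in the gas phase, for geometries and harmonic frequencies too; in this class two molecules meet at the saddle point. The transition state computed for this step is the endo one. Vibrations keep half a quantum each even at absolute zero: the zero-point energy; its change on the way to the saddle point goes into the barrier. For this step the calculation gives 2.3 kcal/mol in electronic energy and 4.1 kcal/mol with zero-point energy: its correction is +1.8 kcal/mol. The class is counted over 62 steps: their median correction is +1.6 kcal/mol, and four in five of them fall between +1.2 kcal/mol and +1.8 kcal/mol; the step told here lies at the upper end of that range. With 1.6 kcal/mol added, the electronic barrier met the barrier with zero-point energy within 0.4 kcal/mol in at least four of five counted steps; the same serves for a further step of the class. Checked on this step itself: 3.9 kcal/mol from the rule, 4.1 kcal/mol from the calculation, a distance of 0.2 kcal/mol, inside the margin.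

How often such an estimate holds was counted on some computed cases of the class; for further cases it may hold less often.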